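`C[CH2:1][C@H:8](C=O)[N+:4](C)(C)[O-:3]`

C8 of `C[CH2:1][C@H:8](C=O)[N+:4](C)(C)[O-:3]` is a stereocentre: it bears a hydrogen, a formyl group, the nitrogen N4 and the methylene carbon C1. N4 carries two methyl groups and O3, with a formal positive charge on N4 and a formal negative charge on O3, so the molecule is an amine oxide, neutral overall. C1, next to C8, bears a methyl group, an unnamed hydrogen and H1. The oxygen O3 and the hydrogen H1 belong to the same molecule, and the two atoms that link C1 to O3 are C8 and N4. As drawn, the step is `C[CH2:1][C@H:8](C=O)[N+:4](C)(C)[O-:3]>>C/[CH:1]=[CH:8]\C=O.C[N:4](C)[OH:3]`. As drawn, from left to right, this step is a Cope elimination.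

One molecule stands on the left of the arrow and two stand on the right. One bond forms and two break. The H1-C1 bond breaks and the H1-O3 bond forms, which passes that hydrogen from carbon to oxygen within the one molecule. The C8-N4 bond breaks as well, in the same step, and this parts the nitrogen fragment from the carbon chain. C1-C8 rises to a double bond. The two products are `C/[CH:1]=[CH:8]\C=O` and `CN(C)O`. The first is an unsaturated aldehyde: its new carbon-carbon double bond has a methyl group and a hydrogen on C1, the formyl group and a hydrogen on C8, with methyl and formyl drawn cis, and the stereocentre at C8 is gone. The second is dimethylhydroxylamine, with a new hydroxyl group on a nitrogen that bears no formal charge. The formyl group and the methyl groups are drawn alike on both sides of the arrow.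

In this class one molecule passes through the saddle point; level, geometries and harmonic frequencies: B3LYP-D3(BJ)/def2-SVP, gas phase; both barriers count from the reactant at its lowest located minimum. The energy that vibrations keep at absolute zero, the zero-point energy, differs between starting point and saddle point: that difference is added. 11.9 kcal/mol in electronic energy, 8.1 kcal/mol with zero-point energy: a correction of -3.8 kcal/mol. Over 63 counted reactions of the class: a median of -4.3 kcal/mol, -4.8 kcal/mol to -3.5 kcal/mol for four in five. A margin of 0.8 kcal/mol around the electronic barrier less 4.3 kcal/mol took in at least four in five of these reactions: keep it for a further reaction. Here: 7.6 kcal/mol with the median correction, 8.1 kcal/mol by the calculation: 0.5 kcal/mol apart, inside the margin. On the same geometries the more reliable ωB97M-V/def2-TZVP gives this step an electronic barrier of 25.6 kcal/mol.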